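Which bonds have to be made and broken in `C[C:6]1=[C:5](C(F)F)[C:3](=[O:10])[C:1](=[O:7])[N:2]1C>>C/[C:6]([C:5](C(F)F)=[C:3]=[O:10])=[N:2]\C.[C-:1]#[O+:7]`?

The step drawn here, read from left to right, is a loss of carbon monoxide from a pyrrole-2,3-dione to an imidoylketene. N2-C1 and C1-C3 have to break, and no pair of separate atoms gains a new bond. Both of these bonds end at C1, the carbonyl carbon that carries O7 in the reactant. That reactant is a five-membered ring of N2, C1, C3, C5 and C6. N2 carries a methyl group and is bonded to C1 and C6. C3 is a second carbonyl carbon, carrying O10 and bonded to C1. C5 carries a difluoromethyl group, C6 carries a methyl group, and the two are joined by the ring's carbon-carbon double bond. Removing C1 opens the ring and leaves a chain running from N2 through C6 and C5 to C3. N2-C6 rises to a double bond, and C5-C6 drops to a single bond. C3-C5 rises to a double bond. In the ketene, C3 is the central carbon, with double bonds to C5 and O10. The second product is carbon monoxide, made up of C1 and O7, drawn with a triple bond, a formal negative charge on C1 and a formal positive charge on O7.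

Each barrier stands above the reactant at its lowest located minimum; one level serves throughout, B3LYP-D3(BJ)/def2-SVP, and the energies are electronic; nothing was optimised in a solvent model: the gas-phase geometries are kept, and the energy in such a model is computed on them as they are. This step has a barrier of 55.4 kcal/mol in a conductor-like polarizable continuum model of acetonitrile and one of 57.3 kcal/mol in the SMD (solvation model based on density) continuum model of acetonitrile: a change of +1.9 kcal/mol. In the class as counted, 245 steps, the barrier shifts by a median of +1.6 kcal/mol, in eight of ten steps by +1.3 kcal/mol to +1.9 kcal/mol; this step is one of the counted; it lies at the upper edge of that span. Should a further step of the class come up, add 1.6 kcal/mol to its barrier in the conductor-like model of acetonitrile to estimate the one in the SMD model of acetonitrile; that estimate has a margin of 0.3 kcal/mol, the farthest that the span runs from its median; what the margin covers is the shift's spread among the counted steps, not a model's error. Carried out on this step, the rule gives 55.4 kcal/mol plus 1.6 kcal/mol, that is 57.0 kcal/mol, while the SMD model of acetonitrile gives 57.3 kcal/mol, so that 0.3 kcal/mol lies between the two, inside the margin; without the 1.6 kcal/mol of the rule the gap is 1.9 kcal/mol.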